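Question: for the ring closure `CC/[CH:1]=[N+:2](\C)[CH2-:8].C[C:9]#[C:5]Br>>CC[C@@H:1]1[N:2](C)[CH2:8][C:5](Br)=[C:9]1C`, follow the two new carbon-carbon bonds along the computed path and say where the transition state lies and what the barrier is.

Two bonds have to be made, and none has to be broken outright. C1-C9 forms between the carbon of `CC/[CH:1]=[N+:2](\C)[CH2-:8]` that carries the ethyl group and the methyl-bearing carbon of the alkyne `C[C:9]#[C:5]Br`. C8-C5 forms between the methylene end, which is drawn with the negative formal charge, and the alkyne carbon that carries bromine. Inside the first partner, C1-N2 drops to a single bond, and the nitrogen atom N2 gives up its positive formal charge as drawn. Inside the second partner, the triple bond between C9 and C5 is drawn as a double bond in the product. The product `CC[C@H:1]1[C:9](C)=[C:5](Br)[CH2:8][N:2]1C` is a five-membered ring made of C1, N2, C8, C5 and C9, with the double bond kept between the two former alkyne carbons and with the bromine atom and the methyl group still on them. At the transition state the reacting atoms form a ring of five atoms.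

Three questions are open. Where on the path does the transition state lie? How do the two new bonds stand relative to one another there? How high is the barrier?

Some conventions come ahead of any number. For the electronic description, the charges are IAO charges and the bond orders are of Wiberg's kind, in the IAO basis. For the energies, barriers are counted from the complex of the two partners; unless something else is named they are given in electronic energy, in the gas phase, at B3LYP-D3(BJ)/def2-SVP.

The position of the saddle point is taken up at the start of the walk: the transition state lies at 15% of the stretch of the path in which the bonds change. By the measure of bond change, judged by how far the bond changes have come, the transition state is early. What matters at that place is the state of the two carbon-carbon contacts, and there C8-C5 and C1-C9 are about equally far along at the transition state. As to the overall form of the profile, the path has a single stage.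

Now the height. The climb to the saddle point comes out as a 2.2 kcal/mol barrier in electronic energy above the complex of the two partners at B3LYP-D3(BJ)/def2-SVP in the gas phase. A single-point energy on the same geometry yields a 3.0 kcal/mol barrier in electronic energy above the complex of the two partners at ωB97M-V/def2-TZVP//B3LYP-D3(BJ)/def2-SVP in the gas phase.

With the saddle point placed, the walk goes on toward the product. The thing to look at next is the pair of distances between the ends of the first partner and the two alkyne carbons, with the bond order that each contact has collected. Just past the saddle point the molecule stands as follows: 25% into the stretch of the path in which the bonds change, the electronic energy at B3LYP-D3(BJ)/def2-SVP in the gas phase stands at 1.7 kcal/mol above the complex of the two partners; C1-C9 is 2.69 Å long (bond order 0.16), C8-C5 is 2.48 Å long (0.21).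

How does each of the two contacts get through the middle of its own change? For the contact at the methylene end, C8-C5 reaches half of its change at 45% of the stretch of the path in which the bonds change. For the contact at the ethyl-bearing carbon, C1-C9 reaches half of its change at 57% of that stretch.

The remaining place to inspect is near the product end of the stretch. There the question is how close each contact has come to the length of an ordinary carbon-carbon single bond, and where the energy stands relative to the complex. The computed path shows the ring at that stage: 75% into the stretch of the path in which the bonds change, the electronic energy at B3LYP-D3(BJ)/def2-SVP in the gas phase stands at 40.6 kcal/mol below the complex of the two partners; C1-C9 is 2.13 Å long (bond order 0.64), C8-C5 is 1.62 Å long (0.92).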